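Read from the structures in `CS(=O)(=O)/[CH:8]=[CH:1]/[CH:3]=[CH2:2].c1cc(C[CH:9]=[O:6])co1>>CS(=O)(=O)[C@H:8]1[CH:1]=[CH:3][CH2:2][O:6][C@@H:9]1Cc1ccoc1`, the diene carries a methylsulfonyl group on C8 and ends in a methylene carbon, C2, while C1 and C3 between them carry only hydrogen. In the aldehyde, O6 is the carbonyl oxygen, and C9 carries a methylene group that links it to a furan ring. As drawn, from left to right, this step is a hetero-Diels-Alder reaction of a diene with a heterodienophile. C8-C9 and C2-O6 are the two new bonds, so a ring of six atoms closes: C8, C1, C3, C2, O6 and C9. In the same step C9-O6 drops to a single bond, C8-C1 and C3-C2 each drop to a single bond, and C1-C3 rises to a double bond. The saddle point and the minima on both sides were optimised at B3LYP-D3(BJ)/def2-SVP, and every other level here is a single point on those structures. At the saddle point the reacting atoms form a ring of six atoms, and the arrangement is exo. How high is the barrier, what is the reaction energy, and how far do these numbers differ from level to level? Energies are given in electronic energy at B3LYP-D3(BJ)/def2-SVP in the gas phase and a barrier is counted from the separated molecules, unless something else is named. For this step the calculation gives a 13.3 kcal/mol barrier at B3LYP-D3(BJ)/def2-SVP in the gas phase, in electronic energy, above the separated molecules. The step ends with a -32.1 kcal/mol reaction energy at B3LYP-D3(BJ)/def2-SVP in the gas phase, in electronic energy, between the separate, relaxed molecules of the two sides.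

What do the numbers come to when the dispersion term is left out? One single point yields a 26.6 kcal/mol barrier at B3LYP/def2-SVP//B3LYP-D3(BJ)/def2-SVP in the gas phase, in electronic energy, above the separated molecules. The same single point yields a -21.2 kcal/mol reaction energy at B3LYP/def2-SVP//B3LYP-D3(BJ)/def2-SVP in the gas phase, in electronic energy, between the separate, relaxed molecules of the two sides. At B3LYP-D3(BJ)/def2-SVP, in electronic energy, the D3(BJ) dispersion term lowers the barrier, counted from the separated molecules, by 13.3 kcal/mol. And with the dispersion term kept and another basis set? That single point brings a 14.1 kcal/mol barrier at B3LYP-D3(BJ)/6-31G(d)//B3LYP-D3(BJ)/def2-SVP in the gas phase, in electronic energy, above the separated molecules. Alongside it stands a -30.5 kcal/mol reaction energy at B3LYP-D3(BJ)/6-31G(d)//B3LYP-D3(BJ)/def2-SVP in the gas phase, in electronic energy, between the separate, relaxed molecules of the two sides. Set against B3LYP-D3(BJ)/def2-SVP, B3LYP-D3(BJ)/6-31G(d)//B3LYP-D3(BJ)/def2-SVP moves the barrier, counted from the separated molecules, by 0.8 kcal/mol: the two values count as about the same; both barriers are in electronic energy in the gas phase. What of a second functional on that same basis set? Here the structures carry a 17.5 kcal/mol barrier at M06-2X/6-31G(d)//B3LYP-D3(BJ)/def2-SVP in the gas phase, in electronic energy, above the separated molecules. Beside it comes a -36.3 kcal/mol reaction energy at M06-2X/6-31G(d)//B3LYP-D3(BJ)/def2-SVP in the gas phase, in electronic energy, between the separate, relaxed molecules of the two sides. Set against B3LYP-D3(BJ)/def2-SVP, M06-2X/6-31G(d)//B3LYP-D3(BJ)/def2-SVP raises the barrier, counted from the separated molecules, by 4.2 kcal/mol; both barriers are in electronic energy in the gas phase. How do the numbers read once that second functional meets another basis set? The final single point gives a 22.0 kcal/mol barrier at M06-2X/def2-TZVP//B3LYP-D3(BJ)/def2-SVP in the gas phase, in electronic energy, above the separated molecules. With it goes a -30.1 kcal/mol reaction energy at M06-2X/def2-TZVP//B3LYP-D3(BJ)/def2-SVP in the gas phase, in electronic energy, between the separate, relaxed molecules of the two sides. Set against B3LYP-D3(BJ)/def2-SVP, M06-2X/def2-TZVP//B3LYP-D3(BJ)/def2-SVP raises the barrier, counted from the separated molecules, by 8.7 kcal/mol; both barriers are in electronic energy in the gas phase.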